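`CC[C:1]1=[CH:5][CH:6]=[CH:9]C1.C[N:2]=[O:3]>>CC[C@@:1]12C[C@@H:9]([CH:6]=[CH:5]1)[N:2](C)[O:3]2`

`C[C:1]1=[CH:5][CH:6]=[CH:9]C1.C[N:2]=[O:3]>>C[C@:1]12C[C@H:9]([CH:6]=[CH:5]1)[N:2](C)[O:3]2`

Taken from left to right as drawn, the one reaction is a hetero-Diels-Alder reaction of a diene with a heterodienophile and so is the other.

The single change between the two structures is the group on C1: the ethyl member carries an ethyl group there, and the methyl member carries a methyl group. On the left-hand side of each reaction stand two separate molecules. One is a five-membered carbon ring made up of C1, C5, C6, C9 and a methylene carbon that links C9 back to C1, with double bonds at C5-C1 and C9-C6. The other is a small partner with a double bond at N2-O3 and a methyl group on N2. On the right-hand side stands one bridged molecule, in which three bridges join C1 and C9: the methylene carbon, the pair C5 and C6, and the pair O3 and N2. Two bonds form, C9-N2 and C1-O3. C6-C5 rises to a double bond, while C5-C1, C9-C6 and N2-O3 each drop to a single bond. On both sides of each reaction the changed group stands directly on C1, an atom whose bonds change. On the left-hand side C1 is a ring carbon of the double bond C5-C1, and on the right-hand side C1 also holds O3.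

Gas phase and electronic energy are common to the four reaction energies; reaction energies are ranked with their signs, the more negative being the lower, and not ranked at 1.0 kcal/mol or less apart; the same structures, those optimised at B3LYP-D3(BJ)/def2-SVP, are used at both levels; for both members the reaction energy is taken between the separate, relaxed molecules of the two sides, right-hand side less left-hand side.

Taken at B3LYP-D3(BJ)/def2-SVP, the reaction energy is -20.1 kcal/mol in the ethyl member's case and -17.5 kcal/mol in the methyl member's, so that the ethyl member lies 2.6 kcal/mol lower.

For the reaction energy at B3LYP-D3(BJ)/def2-TZVP the calculation returns -13.4 kcal/mol for the ethyl member and -11.6 kcal/mol for the methyl member: a difference of 1.8 kcal/mol, and the ethyl member lies lower.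

The methyl member's reaction energy less the ethyl member's equals the energy of an exchange on paper, in which the methyl member's reaction runs forwards and the ethyl member's backwards.

The step from B3LYP-D3(BJ)/def2-SVP to B3LYP-D3(BJ)/def2-TZVP changes the reaction energy of the ethyl member by +6.7 kcal/mol and that of the methyl member by +5.9 kcal/mol; the difference between the two changes by 0.8 kcal/mol, from +2.6 kcal/mol to +1.8 kcal/mol.

For 527 pairs from 530 reactions of the class, one reaction energy shifts by 6.7 kcal/mol and a pair's difference by 0.4 kcal/mol (median sizes); in eight pairs out of ten the difference changes by 1.0 kcal/mol at most; a lower member can be named at B3LYP-D3(BJ)/def2-SVP in 381 pairs: at B3LYP-D3(BJ)/def2-TZVP the same member is lower in 360, the other in 2, and the call is too close in 19; this pair is part of that count.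

Looking ahead to the next pair of this class, take the difference at B3LYP-D3(BJ)/def2-TZVP to be its value at B3LYP-D3(BJ)/def2-SVP: within 1.0 kcal/mol of that value eight times out of ten; the lower member stays the lower in 360 of 381 pairs that can be ranked; one reaction energy alone shifts by 6.7 kcal/mol in the median, at least double the 0.4 kcal/mol of a difference; the 1.0 kcal/mol reflects how the differences scatter, not how accurate either level is.

This pair's own difference changes by 0.8 kcal/mol between the two settings, within the rule's 1.0 kcal/mol; the ethyl member stays the lower member, at B3LYP-D3(BJ)/def2-SVP and at B3LYP-D3(BJ)/def2-TZVP.

How often such an estimate holds was counted on some computed cases of the class; for further cases it may hold less often.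

The reaction energies are better taken from ωB97M-V/def2-TZVP, which on the same geometries gives -20.9 kcal/mol for the ethyl member and -19.3 kcal/mol for the methyl member.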